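Student: the same two molecules can add to each other in two senses, so how do I tell the two barriers apart from the structures alone?

Look at what is drawn. The reactants are `N[O:3][CH3:5]` and `C/[CH:8]=[CH:1]\O`. In the former, O3 carries an amino group on one side and the methyl carbon C5 on the other. In the latter, C1 and C8 share a double bond; C1 bears a hydroxyl group and a hydrogen, C8 bears a methyl group and a hydrogen. In both channels C5-O3 breaks and C1-C8 drops to a single bond, and the reacting atoms form a ring of four atoms at the transition state. The fork lies in who joins whom. In channel 1, C5-C8 forms and O3-C1 forms, which gives `C[CH:8]([CH:1](O)[O:3]N)[CH3:5]`, with two oxygen atoms on C1. In channel 2, C5-C1 forms and O3-C8 forms, which gives `C[C@@H:8]([O:3]N)[C@H:1](O)[CH3:5]`, with the two oxygen atoms on neighbouring carbons.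

What would one expect without a calculation? The forecaster reasoned that the hydroxyl lone pair pushes electron density onto C8, and that C1 is left as the end suited to receive an oxygen. It reasoned that in the breaking bond the methyl carbon is the electron-poor partner, while the oxygen was thought to carry the electrons. To the forecaster, channel 1 paired these polarities and channel 2 worked against them. The forecaster thought that the product with two oxygens on one carbon has a stabilisation of its own, and that the transition state of channel 1 would share some of it. The forecaster expected that channel 1 would have the lower barrier by a moderate margin.

Before any number, the convention: energies are given in electronic energy at B3LYP-D3/TZVP in the gas phase, unless something else is named, and a barrier is counted from the separate reactants, each as the data set optimised it on its own. The energies are the RGD1 data set's own, at B3LYP-D3/TZVP; the set assigned each saddle point to its reaction with a trained classifier and reports no path followed from any of them at a DFT level; bond orders and charges are ours, at B3LYP-D3(BJ)/def2-SVP on the data set's geometries. As for which barrier sits where, the blind forecast that channel 1 would have the lower barrier holds: the barrier in electronic energy at B3LYP-D3/TZVP in the gas phase (above the separate reactants, each as the data set optimised it on its own) on channel 2, 66.8 kcal/mol, is higher than that on channel 1, 64.3 kcal/mol. On the size of the difference: the blind forecast of 4.0 kcal/mol for the gap by which channel 1 would lie below the other, both barriers taken in electronic energy at B3LYP-D3/TZVP in the gas phase (above the separate reactants, each as the data set optimised it on its own), came out 1.5 kcal/mol too large, which counts as a hit. The calculation finds that the barrier in electronic energy at B3LYP-D3/TZVP in the gas phase (above the separate reactants, each as the data set optimised it on its own) of channel 2 lies 2.5 kcal/mol above that of channel 1. With that difference, channel 1 and channel 2 lie too close to name a winner.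

Now set the two saddle points side by side. A word on terms: by bond order is meant the Wiberg bond order in the IAO basis, by charge the IAO charge, at B3LYP-D3(BJ)/def2-SVP on the data set's geometries. For the bond that both channels break, the share of its change in bond order that C5-O3 has made at the transition state of channel 1, 57%, and that at the transition state of channel 2, 57%, are about the same. The two forming bonds of channel 1 come next: C5-C8 stands at 43% of its change in bond order at the transition state of channel 1, and O3-C1 stands at 37% of its change in bond order. Within that ring, at the transition state of channel 1, C5-O3 is further along than O3-C1. For channel 2, C5-C1 and O3-C8 are about equally far along at the transition state of channel 2. Seen as a whole, the transition state is central in both channels.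

The product sides can be compared as well: the reaction energy in electronic energy at B3LYP-D3/TZVP in the gas phase (between the molecules of the two sides, each as the data set optimised it on its own) on channel 1, -31.1 kcal/mol, is lower than that on channel 2, -24.0 kcal/mol.

That leaves the charges in the four-membered ring. On the oxygen, the charge on O3 at the transition state of channel 1, -0.39 e, is more negative than that at the transition state of channel 2, -0.35 e. On the migrating methyl carbon, the charge on C5 at the transition state of channel 1, -0.31 e, is more positive than that at the transition state of channel 2, -0.35 e. Does the charge on C5 go along with the barrier in these two channels?

In this pair the lower barrier in electronic energy at B3LYP-D3/TZVP in the gas phase goes with the less negative charge on C5 at the transition state.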